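Methyl and methoxy groups stand at the reacting atoms of `C/[N+:7]([CH2-:9])=[CH:5]\C.CO[C:4]#[C:1]C>>CO[C:4]1=[C:1](C)[CH2:9][N:7](C)[C@H:5]1C`. As drawn, from left to right, this step is a 1,3-dipolar cycloaddition of an azomethine ylide to an alkyne. On the left, the azomethine ylide is a chain of C5, N7 and C9: N7 bears a methyl group and a formal positive charge, C9 is a methylene end with a formal negative charge, and C5 carries one hydrogen and a methyl group and is double-bonded to N7. The alkyne has a triple bond between C4 and C1, with the methoxy group on C4 and a methyl group on C1. On the right stands one neutral molecule, a ring of five atoms, four carbons and one nitrogen, read round as C4, C1, C9, N7, C5. Two bonds form: C5-C4 closes one side of the ring and C9-C1 the other. C5-N7 drops to a single bond, and C4-C1 is a double bond in the product. No connection between two atoms is gone on the product side. C5 is drawn as a stereocentre in the product, with its hydrogen, its methyl group, N7 and C4 around it. All energies are electronic energies in the gas phase; by reaction energy is meant the difference between the separate, relaxed molecules of the two sides; one set of geometries, optimised at B3LYP-D3(BJ)/def2-SVP, serves both levels. At M06-2X/def2-TZVP this step's reaction energy is -92.3 kcal/mol; at ωB97M-V/def2-TZVP it is -98.5 kcal/mol; the shift is -6.2 kcal/mol. Within the class, over 482 counted steps, the median shift is -5.5 kcal/mol and eight of ten fall between -6.7 kcal/mol and -4.3 kcal/mol; this step, one of those counted, lies inside that span. On a further step of the class, take 5.5 kcal/mol off the value at M06-2X/def2-TZVP, and the result estimates that step's reaction energy at ωB97M-V/def2-TZVP, usually to within 1.2 kcal/mol (how far that span reaches from its median); what the margin covers is the shift's spread among the counted steps, not the error of either level. Applied to this step, the rule turns -92.3 kcal/mol into -97.8 kcal/mol (less 5.5 kcal/mol); the value computed at ωB97M-V/def2-TZVP is -98.5 kcal/mol, 0.7 kcal/mol away, inside the margin.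

How often such an estimate holds was counted on some computed cases of the class; for further cases it may hold less often.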